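How much does the barrier of `C[CH:5](C)[NH:2][NH:4][C:8](N)=[CH2:3]>>C[C:5](C)=[NH:2].[H]/[N:4]=[C:8](\N)[CH3:3]` differ from one level of theory to another?

Begin with the bonds that have to change. C3-H5 forms, H5-C5 breaks and N4-N2 breaks. C5-N2 rises to a double bond, C8-N4 rises to a double bond, and C3-C8 drops to a single bond.

Now read the reactant atom by atom. C5 carries two methyl groups, H5 and N2. N2 is joined to N4, N4 is joined to C8, and C8 carries an amino group and the double bond to C3. So H5 has to travel from C5 to C3, and the loss of N4-N2 splits the molecule in two. One product holds C5 and N2 with the two methyl groups. The other holds N4, C8 and C3, with C3 now a methyl carbon. At the saddle point the reacting atoms form a ring of six atoms: C3, H5, C5, N2, N4 and C8.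

That saddle point and the minima on both sides were optimised at B3LYP-D3(BJ)/def2-SVP in gas phase, and every other level here is a single point on those structures. Three questions are open. How high is the barrier at the level of the optimisation? What do the other two levels give for it? And how large are the shifts between levels?

What follows is electronic energy at B3LYP-D3(BJ)/def2-SVP in the gas phase wherever nothing else is named, with each barrier counted from the minimum at the reactant end of the path. For the step drawn above, the calculation finds a barrier in electronic energy above the minimum at the reactant end of the path at B3LYP-D3(BJ)/def2-SVP in the gas phase that comes to 38.3 kcal/mol. A single point on the same structures supplies a barrier in electronic energy above the minimum at the reactant end of the path at B3LYP/def2-SVP//B3LYP-D3(BJ)/def2-SVP in the gas phase that comes to 39.7 kcal/mol. The remaining single point supplies a barrier in electronic energy above the minimum at the reactant end of the path at ωB97M-V/def2-TZVP//B3LYP-D3(BJ)/def2-SVP in the gas phase that comes to 45.0 kcal/mol.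

Now turn to the product end of the path. How does it stand against the reactant end? The optimisation level itself yields a reaction energy in electronic energy between the minima at the two ends of the path at B3LYP-D3(BJ)/def2-SVP in the gas phase that comes to -22.1 kcal/mol. Next in the same order comes a reaction energy in electronic energy between the minima at the two ends of the path at B3LYP/def2-SVP//B3LYP-D3(BJ)/def2-SVP in the gas phase that comes to -23.9 kcal/mol. The last entry is a reaction energy in electronic energy between the minima at the two ends of the path at ωB97M-V/def2-TZVP//B3LYP-D3(BJ)/def2-SVP in the gas phase that comes to -23.0 kcal/mol.

Back to the barrier, and to the size of each shift. What does the dispersion term do here? At B3LYP-D3(BJ)/def2-SVP, in electronic energy, the D3(BJ) dispersion term lowers the barrier, counted from the minimum at the reactant end of the path, by 1.4 kcal/mol. And what separates the remaining level from the level of the optimisation? Set against B3LYP-D3(BJ)/def2-SVP, ωB97M-V/def2-TZVP//B3LYP-D3(BJ)/def2-SVP raises the barrier, counted from the minimum at the reactant end of the path, by 6.8 kcal/mol, both in electronic energy in the gas phase.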